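`C[CH-:3][NH+:2]=[CH2:8].C[CH2:7]O`

C7-C3 and C8-H7 have to be made and C7-H7 has to be broken in the reaction `C[CH-:3][NH+:2]=[CH2:8].C[CH2:7]O>>C[CH:3]([NH:2][CH3:8])[CH:7](C)O`. A carbon-carbon bond forms, a carbon-hydrogen bond forms, a carbon-hydrogen bond breaks and a carbon-nitrogen double bond becomes a single bond: this step and the other members of its class, steps that start from two molecules, taken from a public data set and computed anew, share this pattern of bonds. Membership goes by the changing bonds and by which of them share an atom, not by what else the molecules bear; the largest member has 10 non-hydrogen atoms.

What are the two molecules? One, `C[CH-:3][NH+:2]=[CH2:8]`, is neutral overall and is drawn with two formal charges, a negative one on C3 and a positive one on N2. C3 carries a methyl group and one hydrogen. N2 carries one hydrogen and is joined to C3 by a single bond and to C8, a methylene end, by a double bond. The other molecule, `C[CH2:7]O`, is ethanol: C7 carries a methyl group, a hydroxyl group and two hydrogens, one of which is H7.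

Which is the carbon-nitrogen double bond of the step? It is C8-N2, and in the step C8-N2 drops to a single bond.

Which atoms make up the reacting ring? At the saddle point the reacting atoms C3, N2, C8, H7 and C7 form a ring of five atoms.

What is new in the product? The product `C[CH:3]([NH:2][CH3:8])[CH:7](C)O` carries no formal charge. C3 now bears N2, C7, a methyl group and one hydrogen. C7 now bears C3, a methyl group, a hydroxyl group and one hydrogen. C8 is now a methyl group on N2, with the former H7 as its third hydrogen.

The two barriers are taken from the separated molecules; one level serves throughout, B3LYP-D3(BJ)/def2-SVP, for geometries and harmonic frequencies too; free energies are for ideal gases at 1 atm each, 298.15 K; in this class two molecules meet at the saddle point. To the electronic barrier are added the changes in zero-point energy and thermal enthalpy and the entropy term, which is minus the temperature times the change in entropy. For this step the calculation gives 30.5 kcal/mol in electronic energy and 41.1 kcal/mol in free energy: its correction is +10.6 kcal/mol. Two molecules become one unit at the saddle point, so free motion turns into vibration: the entropy term alone comes to +12.4 kcal/mol. +9.7 kcal/mol is the median correction over 64 of the class's steps, and +8.0 kcal/mol to +11.4 kcal/mol holds four in five of them; the step told here lies inside that range. An estimate for a further step of the class: its electronic barrier and 9.7 kcal/mol on top, give or take 1.7 kcal/mol; at least four counted steps in five bear that out. 30.5 kcal/mol plus 9.7 kcal/mol makes 40.2 kcal/mol; computed: 41.1 kcal/mol; the gap, 0.9 kcal/mol, lies inside the margin.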